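`CCC/[C:9](C)=[S+:6]/[O-:3].CC(C)[C:2]#[CH:8]>>CCC[C@@:9]1(C)[S:6][O:3][CH:8]=[C:2]1C(C)C`

`CCC/[C:9](C)=[S+:6]/[O-:3].c1csc([C:2]#[CH:8])c1>>CCC[C@@:9]1(C)[S:6][O:3][CH:8]=[C:2]1c1cccs1`

Read from left to right, both reactions drawn here are of one class: each is a 1,3-dipolar cycloaddition of a sulfine (a thiocarbonyl oxide) to an alkyne.

Same in both: the sulfine, the bare end of the alkyne and the whole set of bond changes. The sulfine carries a propyl and a methyl group on C9, with C9 doubly bonded to S6 and S6 bonded to O3; S6 has the formal plus charge, O3 the formal minus. The partner is a terminal alkyne, C2 triply bonded to C8, with the hydrogen on C8. Two bonds form, C9-C2 and O3-C8, and no bond breaks as drawn. C9-S6 drops to a single bond, and C2-C8 is drawn as a double bond in the products. One group differs, and it sits directly on C2, an atom that takes one of the new bonds: the isopropyl member has a branched alkyl group there, the 2-thienyl member a thiophene ring joined through its carbon next to the ring sulfur. Both products are neutral five-membered rings, running C9, S6, O3, C8, C2, with sulfur and oxygen adjacent. C9 is a stereocentre bearing propyl and methyl, C8 keeps its hydrogen, and the varied group stays on C2.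

One set of geometries, from B3LYP-D3(BJ)/def2-SVP, serves both levels; a barrier means, for both members, the height above the separated molecules; two barriers that lie 1.0 kcal/mol or less apart count as too close to call; every barrier below is an electronic energy in the gas phase.

The barriers at M06-2X/def2-TZVP are 26.9 kcal/mol for the isopropyl member and 24.6 kcal/mol for the 2-thienyl member; the 2-thienyl member's is the lower by 2.3 kcal/mol.

The isopropyl member's barrier stands at 26.1 kcal/mol and the 2-thienyl member's at 24.3 kcal/mol at ωB97M-V/def2-TZVP; the 2-thienyl member's is the lower by 1.8 kcal/mol.

Set against M06-2X/def2-TZVP, ωB97M-V/def2-TZVP moves the isopropyl member's barrier by -0.8 kcal/mol and the 2-thienyl member's by -0.3 kcal/mol; the gap between the two, counted as the 2-thienyl member's barrier less the isopropyl member's, changes from -2.3 kcal/mol to -1.8 kcal/mol, by 0.5 kcal/mol.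

Over 566 counted pairs, made of 461 reactions of this class, the same change of level moves a barrier by 0.6 kcal/mol in the median and a pair's gap by 0.2 kcal/mol, sizes without sign; eight of ten gaps move by 0.5 kcal/mol or less; among the 259 pairs with a called gap at M06-2X/def2-TZVP the order is the same at ωB97M-V/def2-TZVP for 251, the other way round for none and too close to call for 8; this pair is among those counted.

When a further pair of the class is taken up, the gap at ωB97M-V/def2-TZVP is usually found within 0.5 kcal/mol of the gap at M06-2X/def2-TZVP; the barriers themselves move at least twice as far: 0.6 kcal/mol in the median against 0.2 kcal/mol; none of these numbers says how accurate either level is.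

This pair's own move of the gap, 0.5 kcal/mol, lies within the 0.5 kcal/mol of eight in ten; the order of the two holds, with the 2-thienyl member the lower at M06-2X/def2-TZVP as at ωB97M-V/def2-TZVP.

How often such an estimate holds was counted on some computed cases of the class; for further cases it may hold less often.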